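`O=[S@:9]1[CH2:6][C:8](c2ccccc2F)=[CH:5][CH2:2][O:3]1`

Two bonds have to be broken, C6-S9 and C2-O3, and every bond to be made lies between atoms already joined to each other: `O=[S@:9]1[CH2:6][C:8](c2ccccc2F)=[CH:5][CH2:2][O:3]1>>O=[S:9]=[O:3].Fc1ccccc1[C:8](=[CH2:6])[CH:5]=[CH2:2]`. As drawn, from left to right, this step is a retro-hetero-Diels-Alder loss of sulfur dioxide from a sultine to a diene. The reactant is a six-membered ring, read round as S9, C6, C8, C5, C2 and O3, with one carbon-carbon double bond, C8-C5. S9 carries an exocyclic oxo oxygen besides its two ring bonds, and it is drawn as a stereocentre. O3 is the ring oxygen, bonded to S9 and C2. C6 and C2 are both methylene groups: C6 stands between S9 and C8, and C2 stands between C5 and O3. C5 carries one hydrogen. C8 carries a phenyl ring with a fluorine on the ring carbon next to the point of attachment; no bond of this aryl group is among those that change. The two bonds that break lie on opposite sides of the ring, one at each methylene carbon, with sulfur on one side and oxygen on the other. At the saddle point the reacting atoms form a ring of six atoms, and the shape is exo. In the products, O3-S9 rises to a double bond, so S9 and its two oxygens leave as sulfur dioxide. In the carbon chain, C6-C8 and C5-C2 each rise to a double bond and C8-C5 drops to a single bond, which leaves an open diene with methylene ends at C6 and C2 and the fluorinated aryl group on C8. Both barriers are electronic energies in the gas phase, counted from the reactant at its lowest located minimum, on geometries from B3LYP-D3(BJ)/def2-SVP. Between B3LYP-D3(BJ)/def2-SVP and B3LYP-D3(BJ)/def2-TZVP this step's barrier moves by -5.0 kcal/mol: from 21.8 kcal/mol to 16.8 kcal/mol. For that change the class's median is -4.7 kcal/mol over 96 steps computed alike; eight of ten lie between -5.3 kcal/mol and -3.3 kcal/mol; this step lies inside that span. The barrier at B3LYP-D3(BJ)/def2-SVP with the class's median added came within 1.4 kcal/mol of the barrier at B3LYP-D3(BJ)/def2-TZVP in eight of ten or more of these steps: allow for as much on a next step of the class. On this step itself 21.8 kcal/mol with the median added gives 17.1 kcal/mol, 0.3 kcal/mol from the 16.8 kcal/mol at B3LYP-D3(BJ)/def2-TZVP: within that allowance; taken as it is, the barrier at B3LYP-D3(BJ)/def2-SVP misses that at B3LYP-D3(BJ)/def2-TZVP by 5.0 kcal/mol; this step is itself among the 96 steps counted.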